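What does this step do to the bonds of the molecule on its left, atom by atom?

Begin with the groups at the reacting atoms, as drawn in `C[N+:1](=[CH2:4])[C-:5](C#N)[C:7](C(F)(F)F)=[O:9]>>C[N:1]1[CH2:4][O:9][C:7](C(F)(F)F)=[C:5]1C#N`: N1 bears a methyl group, C5 a cyano group and C7 a trifluoromethyl group.

The step drawn here, read from left to right, is a ring closure of an acyl azomethine ylide to a 4-oxazoline.

The molecule on the left is an open chain with two formal charges. N1 carries the plus charge and a double bond to the methylene carbon C4. C5 carries the minus charge and is joined by a single bond to C7. C7 is a carbonyl carbon, double-bonded to O9. The two ends of the chain are the methylene carbon C4 and the carbonyl oxygen O9.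

The molecule on the right is an uncharged five-membered ring with one nitrogen and one oxygen in it.

New on the product side is the bond C4-O9, which closes the ring. It is the one bond that forms between atoms previously unbonded, and no pair of bonded atoms comes apart. N1-C4 drops to a single bond, and C7-O9 drops to a single bond. C5-C7 rises to a double bond inside the ring. C4 becomes a saturated carbon bearing both N1 and O9. O9 becomes a ring oxygen bonded to C4 and C7.

The class is one in which one molecule becomes another; energies, geometries and harmonic frequencies alike come from B3LYP-D3(BJ)/def2-SVP, gas phase; for both reaction energies the reactant side's energy is taken off the product side's: a difference between the reactant and the product, each at its lowest located minimum; 298.15 K, every species an ideal gas at 1 atm; the entropy term means minus the temperature times the entropy of the product side less that of the reactant side, so lost entropy shows as a plus.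

In electronic energy the reaction energy is -1.4 kcal/mol, in free energy -0.5 kcal/mol: this step's correction comes to +0.9 kcal/mol.

The entropy term alone comes to +0.4 kcal/mol: as many molecules leave as entered, and what changes is mostly vibration; zero-point energy and thermal enthalpy make up the other +0.5 kcal/mol of the correction.

Over 17,607 computed steps of every class in which one molecule becomes another (up to 26 non-hydrogen atoms), the corrections have their median at +0.1 kcal/mol; -1.6 kcal/mol to +3.1 kcal/mol holds four in five; a step of an unknown class can go by the rule by the count of molecules: its electronic reaction energy alone, with a margin of 3.0 kcal/mol.

In this one class 55 steps are counted: median correction +1.3 kcal/mol, four fifths of them between +0.8 kcal/mol and +1.8 kcal/mol; the step told here stands inside that range.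

Knowing the class sharpens the estimate: add 1.3 kcal/mol to the electronic reaction energy of a further step to reach the one in free energy, margin 0.5 kcal/mol, that range's farthest reach from its median, which covers at least four in five of the counted steps; neither margin says how accurate a reaction energy is at this level: each measures the spread of the correction.

On this step the rule by the count of molecules adds nothing: -1.4 kcal/mol against -0.5 kcal/mol computed, 0.9 kcal/mol apart, inside the count's margin of 3.0 kcal/mol.

With the class's median instead, -1.4 kcal/mol plus 1.3 kcal/mol makes -0.1 kcal/mol, 0.4 kcal/mol away from the computed -0.5 kcal/mol, inside the class's margin of 0.5 kcal/mol; of the two the class's rule lands nearer.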